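I start with what the forecaster could see. It had the structures, the bonds that change, the level, the medium and the questions. It had no number from the calculation. So I begin with the same drawing, and I read it atom by atom.

The step as drawn is `C/[N:7]=[CH:1]/[C:9](OC(F)(F)F)=[CH:2]\[O:6][C:8](C)=O>>C[N:7](/[CH:1]=[C:9](/OC(F)(F)F)[CH:2]=[O:6])[C:8](C)=O`.

I take the left side. N7 carries a methyl group and is double-bonded to C1. C1 is bonded to C9. C9 carries the trifluoromethoxy group and is double-bonded to C2. C2 is bonded to O6. O6 carries the acetyl group through C8. That gives me a chain: N7, C1, C9, C2, O6.

Now the right side. C8 stands on N7. C2 and O6 form an aldehyde group. The methyl group stays on N7, and the trifluoromethoxy group stays on C9. Neither side carries a formal charge.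

I write down the bond changes. N7-C8 forms. O6-C8 breaks. N7-C1 drops to a single bond. C1-C9 rises to a double bond. C9-C2 drops to a single bond. C2-O6 rises to a double bond.

The step drawn here, read from left to right, is a 1,5-shift of an acyl group from oxygen to nitrogen.

Next I follow the forecaster. The forecaster judged the imine nitrogen to be a moderate nucleophile. It reasoned that the trifluoromethoxy group would drain the lone pair further. It thought the attack on C8 would be a hard one for that nitrogen. It argued that the cyclic geometry would help. It assumed that the ester character would activate C8. The forecaster guessed a barrier from this balance.

The forecaster expected a downhill step and a forming N7-C8 bond that would still be long. It expected O6-C8 to be only moderately stretched from a normal ester length. It judged the changes in bond order to be roughly balanced at the saddle point, and it concluded that the transition state would be central.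

Now I turn to the calculation. I want the height of the step before anything else.

Barriers are counted from the reactant at its lowest located minimum; unless something else is named they are given in electronic energy, in the gas phase, at B3LYP-D3(BJ)/def2-TZVP//B3LYP-D3(BJ)/def2-SVP.

The calculation gives a 13.3 kcal/mol barrier in electronic energy above the reactant at its lowest located minimum at B3LYP-D3(BJ)/def2-TZVP//B3LYP-D3(BJ)/def2-SVP in the gas phase. The blind forecast of 25.0 kcal/mol for the barrier in electronic energy above the reactant at its lowest located minimum at B3LYP-D3(BJ)/def2-TZVP//B3LYP-D3(BJ)/def2-SVP in the gas phase was 11.7 kcal/mol too high.

For the whole step I note a -7.6 kcal/mol reaction energy in electronic energy between the separate, relaxed molecules of the two sides at B3LYP-D3(BJ)/def2-TZVP//B3LYP-D3(BJ)/def2-SVP in the gas phase.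

Next I go to the saddle point. I check that it is one. The optimised structure has a single imaginary frequency of 353i cm-1. Of the stretching of the two forming and breaking bonds in the imaginary mode, N7-C8 makes up 68%.

How long is the forming bond there? The geometry has an N7-C8 distance of 1.86 Å at the transition state. The forecast of 1.95 Å for N7-C8 was 0.09 Å too long, which counts as a hit. The path ends with an N7-C8 distance of 1.42 Å at the product end of the path.

Now the breaking bond. The path starts with an O6-C8 distance of 1.39 Å at the reactant end of the path. The saddle geometry then has an O6-C8 distance of 1.61 Å at the transition state. The forecast of 1.65 Å for O6-C8 was 0.04 Å too long, which counts as a hit.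

Lengths are done. I move to the electrons.

By bond order is meant the Wiberg bond order in the IAO basis, by charge the IAO charge, at B3LYP-D3(BJ)/def2-SVP.

I take the two bonds at C8. The structure has N7-C8 with a bond order of 0.46 at the transition state and O6-C8 with a bond order of 0.62. Along the chain I read N7-C1 with a bond order of 1.65 and C1-C9 with a bond order of 1.20. Then come C9-C2 with a bond order of 1.49 and C2-O6 with a bond order of 1.29.

What about the three atoms that trade the acetyl group? I go through them one at a time. For the nitrogen I read a charge of -0.26 e on N7 at the reactant end of the path, then a charge of -0.18 e on N7 at the transition state. For the oxygen I read a charge of -0.32 e on O6 at the reactant end of the path, then a charge of -0.36 e on O6 at the transition state. For the carbonyl carbon I read a charge of 0.54 e on C8 at the reactant end of the path, then a charge of 0.51 e on C8 at the transition state.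

How far along the path is the saddle point? I set the bond orders against the two ends. N7-C8 has made 42% of its change in bond order. O6-C8 has made 36% of its change in bond order. The two forming and breaking bonds have made 39% of their change in bond order on average. The step has a synchronicity of 0.92 at the transition state.

The blind forecast that the transition state would be central does not hold: the saddle point is early.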